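How high is the barrier for the reaction `C1(C)[C@]2([C@H](CCC=1)[C@@](C)(CC/C(=C/[C:6]([O-:5])=O)C)[C@@H]([C@@H](C2)OC(C)=O)C)C.c1(ccc(cc1)F)[CH2:8][Br:3]>>C(/C(=C/[C:6]([O:5][CH2:8]c1ccc(cc1)F)=O)C)C[C@@]1(C)[C@@H]([C@H](OC(=O)C)C[C@]2(C(C)=CCC[C@H]12)C)C.[Br-:3]`, and how long are the two changing bonds at the transition state?

The forecaster thought that the fused rings lay beyond a flexible chain, and it expected them to have little effect on the reacting carbon. So let us look at the atoms around that carbon in the drawing. The change drawn is an SN2 attack on an alkyl halide by a carboxylate. On the left, C8 carries Br3 in the fluorobenzyl bromide, and O5 is an oxygen of the carboxylate group of the substrate, bonded to C6. On the right, the O5-C8 bond forms, the C8-Br3 bond breaks, and bromide stands alone as an anion.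

Now, what height would someone guess from those drawings alone? The forecaster reasoned that the carboxylate would be a strong nucleophile with its charge held so tightly on oxygen. It expected the charge to pass to the larger, more diffuse bromide with a clear release of energy. It argued that overlap with the ring should stabilise the transition state at this primary carbon. Against that, the forecaster expected the partners to be strongly bound to each other, and it reasoned that a tighter, collinear arrangement would give up some of those contacts and add a little free energy. From all this the forecaster guessed one figure for the barrier.

For the geometry, the forecaster expected C8-Br3 to stretch appreciably from its normal length, and it expected O5-C8 to stay well beyond an ester single bond. It thought a benzylic transition state should be somewhat loose, with fairly long distances on both sides. The forecaster guessed a figure for each of the two bonds.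

Now to the calculation, and we will take your questions one at a time. A neural network potential named OrbMol v2 gave both geometries and energies. For the energy, the scale is gas-phase free energy (298 K, 1 atm, low modes treated after Grimme), from the partners' complex, where nothing else is named. The reactants face a 12.9 kcal/mol barrier. The blind forecast of 10.0 kcal/mol for the barrier lay 2.9 kcal/mol too low. The path was traced from a single starting conformer.

Next, the bonds at the transition state. GFN2-xTB yielded both the charges and the Wiberg bond orders. The saddle point carries a bond order of 0.28 for O5-C8 at the saddle, next to a bond order of 0.52 for C8-Br3. Inside the carboxylate group, the same structure has a bond order of 1.37 for C6-O5.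

Now the lengths you asked about, one bond at a time. The reactants show a C8-Br3 separation of 1.97 Å in the path's first minimum. The saddle point shows C8-Br3 at 2.40 Å at the saddle. The guess of 2.32 Å for C8-Br3 ended up 0.08 Å too short. For the other bond, the product shows an O5-C8 separation of 1.44 Å at the end of the path. The saddle point has an O5-C8 length of 2.11 Å at the transition state. The forecast of 2.05 Å for O5-C8 was 0.06 Å too short. The potential mimics ωB97M-V with def2-TZVPD.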